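`[Cu:5]<-1(<-[P:1](C2CCCCC2)(C2CCCCC2)C2CCCCC2)([B:3]2OCCO2)<-[CH:2](=[CH2:4]1)Cn1ncc2c(C)nc(n2c1=O)CCC`

The organic partner is a terminal alkene, C2-C4, bound to copper Cu5 through both of its carbons, and C2 carries a methylene that ends at a ring nitrogen of a fused pair of rings bearing a carbonyl, a methyl group and a propyl group. Keep those labels in view, and look at the whole step: `[Cu:5]<-1(<-[P:1](C2CCCCC2)(C2CCCCC2)C2CCCCC2)([B:3]2OCCO2)<-[CH:2](=[CH2:4]1)Cn1ncc2c(C)nc(n2c1=O)CCC>>[Cu:5]([C@@H:2]([CH2:4][B:3]1OCCO1)Cn1ncc2c(C)nc(CCC)n2c1=O)<-[P:1](C1CCCCC1)(C1CCCCC1)C1CCCCC1`. Arrows mark ligand atoms that lend electrons to the metal, and neighbouring carbons with arrows are held side-on as one unit. What sits on the metal? In the starting complex Cu5 carries tricyclohexylphosphine and a boryl group. Its boron, B3, lies in a ring closed by a pair of oxygens and an ethane bridge. What kind of step is this? What happens here is an insertion of an alkene into a copper-boron bond that leaves copper on the inner carbon. Which bonds change? As the drawing has it, C4-B3 forms, and Cu5-B3 and Cu5-C4 break. After the step, Cu5 keeps C2 and the phosphine, C2 is a stereocentre, and the boryl ring hangs from the methylene C4. The direction of addition was fixed by the drawing and not found by the calculation, and the direction with Cu5 on C4 is not part of this account. No other reactive group of the molecule was tested.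

Both geometries and energies were taken from the neural network potential OrbMol v2; OrbMol v2 approximates ωB97M-V/def2-TZVPD, and a small network trained at this level on similar steps corrected energies and geometries alike. The complex was treated as a singlet throughout. The other steps of the cycle were not computed. No length is given for C4-B3 at the transition state, where the method is less certain.

The forecaster saw the structures, the type of step, the method and a remark on the start, and no number. It judged the copper centre electron-rich, with the strongly donating phosphine and the boryl group pushing density onto the metal and from there into the alkene. The forecaster reasoned that the alkene was already stretched and somewhat polarised, and that the empty orbital on boron, only partly filled by its ring oxygens, could accept the terminal carbon C4 easily. The forecaster expected a low-cost cyclic migration in which B3 slid from Cu5 onto the unhindered C4 while C2 stayed on copper. It judged that the electron-poor heterocycle beside C2 would stabilise the developing carbon-copper bond and trim the barrier a little, and that the phosphine would add little strain as copper moved towards a linear geometry. It reasoned that trading a pi bond and a weak copper-boron bond for strong sigma bonds made the step strongly downhill, with perhaps a little further gain from contact between copper and the ring carbonyl or nitrogen. It expected an early saddle point, given the low barrier and the large release of energy, with Cu5-B3 stretching only modestly.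

Now, what did the calculation find? The scale is gas-phase electronic energy, from the first minimum. The path passes through a saddle point 14.0 kcal/mol above the start. The path was followed from one starting conformer. The forecast of 11.0 kcal/mol for the barrier was 3.0 kcal/mol too low. And the far end of the path? The step ends 22.3 kcal/mol below its start. For the end minus the start the guess came to -21.0 kcal/mol, 1.3 kcal/mol too high. To go back, you pay 36.3 kcal/mol for the reverse step.

And the bonds? C4-B3 is 1.56 Å after the step. Before the step C2-C4 is 1.38 Å, at the transition state 1.49 Å, after the step 1.54 Å. What about the carbon that stays on copper? Before the step Cu5-C2 is 2.12 Å, at the transition state 2.01 Å, after the step 1.96 Å. And the carbon that leaves it? Cu5-C4 goes from 2.05 Å through 1.97 Å in the transition structure to 2.84 Å. And the phosphine? Cu5-P1 goes from 2.26 Å through 2.18 Å in the transition structure to 2.22 Å. Last, you come to the bond the forecaster watched, the one joining copper to boron. Cu5-B3 is 2.04 Å both before the step and at the saddle point. For Cu5-B3 in the transition state the guess came to 2.14 Å, 0.10 Å too long.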